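`C[Si](C)(C)C/[N:3]=[CH:4]/[O:7][C:1](C)=O`

The question is what exchanging the isopropyl group on N3 for a (trimethylsilyl)methyl group does to the barrier of the acetyl shift from O7 to N3. In `C[Si](C)(C)C/[N:3]=[CH:4]/[O:7][C:1](C)=O>>C[Si](C)(C)C[N:3]([C:1](C)=O)[CH:4]=[O:7]` N3 bears a methylene carrying the trimethylsilyl group, and in `CC(C)/[N:3]=[CH:4]/[O:7][C:1](C)=O>>CC(C)[N:3]([C:1](C)=O)[CH:4]=[O:7]` N3 bears the isopropyl group. Both reactants have the acetyl carbon C1 on O7, and C4 links O7 to N3. N3-C1 forms and O7-C1 breaks. As drawn, C4-O7 rises to a double bond and C4-N3 drops to a single bond. The varied group stands on N3, an atom that gains a bond. The silicon stands on the carbon bound to N3, and in the other member that carbon bears two methyl groups.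

The forecaster pictured the lone pair of N3 going into C1 at the transition state. The forecaster reasoned that whatever makes N3 a better donor should lower the barrier. The forecaster argued that the silicon-bearing group would be a strong donor, and it judged the isopropyl group a weaker one. The forecaster expected the branching next to N3 to get in the way as N3 approaches C1. The forecaster concluded that the (trimethylsilyl)methyl member would have the lower barrier, and it guessed a definite size for the gap.

Energies are given in electronic energy at ωB97M-V/def2-TZVP//B3LYP-D3(BJ)/def2-SVP in the gas phase, unless something else is named, and a barrier is counted from the reactant at its lowest located minimum. The blind forecast that the (trimethylsilyl)methyl member would have the lower barrier holds: the barrier in electronic energy above the reactant at its lowest located minimum at ωB97M-V/def2-TZVP//B3LYP-D3(BJ)/def2-SVP in the gas phase for the (trimethylsilyl)methyl member, 22.5 kcal/mol, is lower than that for the isopropyl member, 25.5 kcal/mol. As to the size of the gap, the blind forecast of 1.5 kcal/mol for the gap by which the (trimethylsilyl)methyl member would lie below the other, both barriers taken in electronic energy above the reactant at its lowest located minimum at ωB97M-V/def2-TZVP//B3LYP-D3(BJ)/def2-SVP in the gas phase, came out 1.5 kcal/mol too small, which counts as a hit. Between the two members, the barrier in electronic energy above the reactant at its lowest located minimum at ωB97M-V/def2-TZVP//B3LYP-D3(BJ)/def2-SVP in the gas phase of the (trimethylsilyl)methyl member lies 3.0 kcal/mol below that of the isopropyl member.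

The transition states come next. Charges are IAO charges and bond orders are Wiberg bond orders in the IAO basis, at B3LYP-D3(BJ)/def2-SVP. The transition state is central in both members. The two members are about the same in the mean share of their change in bond order that the two forming and breaking bonds have made, the charge on O7, the charge on C1 and the synchronicity, all at the transition state. The atom that bears the varied group shows a charge of -0.27 e on N3 at the transition state of the (trimethylsilyl)methyl member, beside a charge of -0.29 e on N3 at the transition state of the isopropyl member.

The step ends at `CC(=O)N(C=O)C[Si](C)(C)C` and at `CC(=O)N(C=O)C(C)C`, and the reaction energy in electronic energy between the reactant and the product, each at its lowest located minimum at ωB97M-V/def2-TZVP//B3LYP-D3(BJ)/def2-SVP in the gas phase for the (trimethylsilyl)methyl member, -16.5 kcal/mol, is lower than that for the isopropyl member, -13.5 kcal/mol. Finally, at the geometry's own level, the barrier in electronic energy above the reactant at its lowest located minimum at B3LYP-D3(BJ)/def2-SVP in the gas phase for the isopropyl member, 23.5 kcal/mol, is higher than that for the (trimethylsilyl)methyl member, 20.6 kcal/mol.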